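Look at the starting ether `Clc1cccc([C@H:8]([O:2][CH:1]=[CH2:4])[CH:3]=[CH2:5])c1` with me and read off what sits where. C8 is the busy carbon: it bears the chlorophenyl ring, the oxygen O2 and the vinyl group made of C3 and C5. On the other side of O2 stands a second vinyl group, C1 and C4. The chlorine is on the ring, meta to the carbon that is joined to C8. Now look at the aldehyde `Clc1cccc(/[CH:8]=[CH:3]/[CH2:5][CH2:4][CH:1]=[O:2])c1`. What has to happen between the two drawings? C4-C5 forms and O2-C8 breaks. C1-O2 rises to a double bond, and so does C8-C3. C4-C1 drops to a single bond, and C3-C5 drops to a single bond as well. The six reacting atoms form a ring of six at the transition state, and the arrangement treated in this case is the boat.

What would you say with only these drawings in hand? A forecaster who saw no number reasoned that the aryl group on C8 should make the loosening of the carbon-oxygen bond cheaper. The forecaster argued that the same group would end up conjugated with the new alkene, so the step should run downhill. From both points it expected a transition state with the oxygen bond already stretched and the new carbon-carbon bond still long. The forecaster thought that the meta chlorine would change this little. It reasoned that the downhill course should keep the transition state from being late, and that the boat would push it somewhat later, so it guessed a central one. For the barrier the forecaster reasoned from the unsubstituted chair case, expected the aryl group to take something off, and expected the boat to add it back and more. It also expected all six bond changes to pass through one transition state with no intermediate.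

Now walk along the computed path. Two conventions before any value: unless something else is named, an energy here is an electronic energy at B3LYP-D3(BJ)/def2-SVP in the gas phase, and a barrier is counted from the minimum at the reactant end of the path, and the bond orders are of Wiberg's kind, in the IAO basis.

Where is the top, and how do the two sigma bonds stand there? In the calculation, 40% into the stretch of the path in which the bonds change, the electronic energy at B3LYP-D3(BJ)/def2-SVP in the gas phase stands at 26.9 kcal/mol above the minimum at the reactant end of the path; C4-C5 is 2.61 Å long (bond order 0.21), O2-C8 is 2.02 Å long (0.35). The climb along this path amounts to a barrier of 26.9 kcal/mol in electronic energy above the minimum at the reactant end of the path at B3LYP-D3(BJ)/def2-SVP in the gas phase. A single-point energy on the same geometries yields a barrier of 34.6 kcal/mol in electronic energy above the minimum at the reactant end of the path at ωB97M-V/def2-TZVP//B3LYP-D3(BJ)/def2-SVP in the gas phase. On the height, the blind forecast of 32.0 kcal/mol for the barrier in electronic energy above the minimum at the reactant end of the path at B3LYP-D3(BJ)/def2-SVP in the gas phase was 5.1 kcal/mol too high. The blind forecast that the transition state would be central holds: judged by how far the bond changes have come, the transition state is central.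

Which of the two bonds moves first? Regarding the sequence: the forecast that O2-C8 would change before C4-C5 along the path holds: along the path C4-C5 lags behind O2-C8.

Next, go to the product end and look at the same two distances again. There, 98% into the stretch of the path in which the bonds change, the electronic energy at B3LYP-D3(BJ)/def2-SVP in the gas phase stands at 3.2 kcal/mol below the minimum at the reactant end of the path; C4-C5 is 1.70 Å long (bond order 0.91), O2-C8 is 2.47 Å long (0.02).

Is there any pause between these points? The blind forecast that the path would run in one stage holds: along the path the bonds change in one stage.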